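The forecaster saw the structures, the bonds that change, the level and the medium; it saw no number of the calculation, so let us stand where it stood. Here is the drawing we all have on the board: `C[B:4](C)[CH2:3][C:1](c1cccc(Cl)c1)=[O:5]>>C[B:4](C)[O:5][C:1](c1cccc(Cl)c1)=[CH2:3]`. As drawn, from left to right, this step is a 1,3-shift of boron from carbon to oxygen in an alpha-boryl ketone.

Let us read the left side slowly. B4 carries two methyl groups and the methylene carbon C3. C3 is joined to the carbonyl carbon C1, and C1 also bears a benzene ring with a chlorine meta to it. On the right side B4 keeps its two methyl groups and sits on O5, and C3 is now the terminal methylene of a carbon-carbon double bond. So B4-O5 forms and B4-C3 breaks, while C3-C1 rises to a double bond and C1-O5 drops to a single bond.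

The forecaster reasoned that the boron-oxygen bond would be much stronger than the boron-carbon bond it replaces, so the exchange should supply a large driving force. It also reasoned that the empty orbital on boron could take up an oxygen lone pair as soon as the geometry allowed, so that the forming bond would start to pay off while the breaking bond stayed largely intact. The forecaster judged that the aryl group would be mildly electron-withdrawing, and that this would ease the carbanion-like character developing at C3 and help keep the barrier low. The forecaster expected a low barrier and an early saddle point, one resembling the reactant. It expected the boron-carbon bond to be only slightly stretched from its normal length, and it expected the boron-oxygen distance to stay well above its final value.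

Now we leave the drawing and turn to the calculation. Before any energy goes on the board we fix the convention: barriers are counted from the reactant at its lowest located minimum; unless something else is named they are given in electronic energy, in the gas phase, at ωB97M-V/def2-TZVP//B3LYP-D3(BJ)/def2-SVP. For the step as a whole we write down a reaction energy of -15.8 kcal/mol in electronic energy between the separate, relaxed molecules of the two sides at ωB97M-V/def2-TZVP//B3LYP-D3(BJ)/def2-SVP in the gas phase. Between the two ends lies a saddle point, and it carries a single imaginary frequency of 380i cm-1. How high does it stand? The barrier in electronic energy above the reactant at its lowest located minimum in the gas phase, always with the saddle point and the minima on both sides as optimised at B3LYP-D3(BJ)/def2-SVP, comes to 9.7 kcal/mol at B3LYP-D3(BJ)/def2-SVP, 9.0 kcal/mol at B3LYP/6-31G(d), 10.0 kcal/mol at B3LYP-D3(BJ)/6-31G(d), 7.4 kcal/mol at PBE0-D3(BJ)/def2-SVP and 8.9 kcal/mol at ωB97M-V/def2-TZVP. The blind forecast of 14.0 kcal/mol for the barrier in electronic energy above the reactant at its lowest located minimum at ωB97M-V/def2-TZVP//B3LYP-D3(BJ)/def2-SVP in the gas phase lies 5.1 kcal/mol over the calculated value.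

Two shifts go on the board next. Going from the gas phase to the SMD (solvation model based on density) continuum model of acetonitrile at B3LYP-D3(BJ)/def2-SVP, in electronic energy, raises the barrier, counted from the reactant at its lowest located minimum, by 1.2 kcal/mol. Going from the gas phase to the SMD (solvation model based on density) continuum model of toluene at B3LYP-D3(BJ)/def2-SVP, in electronic energy, moves the barrier, counted from the reactant at its lowest located minimum, by 0.7 kcal/mol, which counts as about the same.

Let us now draw the saddle point itself, beginning with the bond to oxygen. We mark a B4-O5 distance of 1.38 Å at the product end of the path, and the optimised structure has a B4-O5 distance of 1.56 Å at the transition state. The forecast of 1.80 Å for B4-O5 is 0.24 Å longer than the calculated value.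

Then comes the bond to carbon. The path opens with a B4-C3 distance of 1.60 Å at the reactant end of the path, and the saddle point has a B4-C3 distance of 1.89 Å at the transition state. The forecast of 1.95 Å for B4-C3 is 0.06 Å longer than the calculated value and counts as a hit.

That leaves the electrons, and for them we need one more convention: the bond orders are of Wiberg's kind, in the IAO basis and the charges are IAO charges, at B3LYP-D3(BJ)/def2-SVP. The saddle point shows a B4-O5 bond order of 0.72 at the transition state and a B4-C3 bond order of 0.54. Around the rest of the frame we write a C3-C1 bond order of 1.31 and a C1-O5 bond order of 1.31.

What does the motion over the saddle point look like? B4-C3 makes up 84% of the stretching of the two forming and breaking bonds in the imaginary mode, and B4-O5 makes up 16% of the stretching of the two forming and breaking bonds in the imaginary mode. The path has a single stage.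

Where, then, does the saddle point stand between the two ends? B4-O5 has made 59% of its change in bond order at the transition state, and B4-C3 has made 43% of its change in bond order. At the transition state, B4-O5 is further along than B4-C3. On average the two forming and breaking bonds stand at 51% of their change in bond order at the transition state, with a synchronicity of 0.84 at the transition state. The blind forecast that the transition state would be early does not hold: the saddle point is central.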